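`[CH2:5]=[O+:8][O-:1].CC(=O)/[CH:9]=[CH:6]/N(C)C`

On seeing the structures, the forecaster thought of a dipolar cycloaddition between two complementary molecules. The drawn structures supply the frame. One molecule is a chain of three heavy atoms, a methylene carbon C5 joined to O8, which carries the formal positive charge, and O8 joined to the terminal O1, which carries the formal negative charge. The other molecule is an alkene, C9 joined to C6, with an acetyl group on C9 and a dimethylamino group on C6. In the product the bonds C5-C9 and O1-C6 are new, and C5, O8, O1, C6 and C9 make up a five-membered ring. In that ring the carbon-carbon link of the former alkene and the link from C5 to O8 are drawn as single bonds.

The forecaster reasoned that the amino group would push electron density toward C9, and that the acetyl group would pull density away and leave C6 open to attack. It reasoned that C5 would be the electrophilic end of the three-atom chain and that O1 would be the nucleophilic end. Each new bond would then pair a donor site with an acceptor site, so the forecaster expected a very low but positive barrier. The forecaster judged the attack of C9 on C5 to be the leading interaction, so C5-C9 was expected to be the shorter of the two forming contacts and O1-C6 the longer. With a small barrier and long forming bonds, the transition state should lie early on the path.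

For the calculation the two molecules need names: partner A is `[CH2:5]=[O+:8][O-:1]`, which bears O1, C5 and O8, and partner B is `CC(=O)/[CH:9]=[CH:6]/N(C)C`, which bears C6 and C9. The saddle point located is the endo one, with the carbonyl of the acetyl group s-trans to the reacting C9-C6 double bond. Geometry comes before energy, and the carbon-carbon contact is the natural starting place. The optimised saddle point has C5-C9 at 2.48 Å at the transition state, against C5-C9 at 1.54 Å at the product end of the path. The blind forecast of 2.15 Å for C5-C9 at the transition state was 0.33 Å too short. The carbon-oxygen contact stands with O1-C6 at 2.68 Å, and it ends with O1-C6 at 1.46 Å at the product end of the path. For this second distance, the blind forecast of 2.45 Å for O1-C6 at the transition state was 0.23 Å too short.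

How much bonding these distances carry is a question for the bond orders, and a convention is needed here: charges are IAO charges and bond orders are Wiberg bond orders in the IAO basis, at B3LYP-D3(BJ)/def2-SVP. Between the two forming contacts, the bond order of O1-C6 at the transition state, 0.09, is smaller than that of C5-C9, 0.18. Set against the whole change that each bond has to make, C5-C9 has made 6% of its change in bond order at the transition state, and O1-C6 has made 3% of its change in bond order. The two bonds inside the partners are next, and the calculation finds a C5-O8 bond order of 1.47 and a C9-C6 bond order of 1.47. As to where the saddle point lies on the path, the blind forecast that the transition state would be early holds: the transition state is early.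

The flow of electrons between the molecules can be followed in the same analysis: partner A has taken up 0.12 e of charge at the transition state. The frontier orbitals give the two possible directions of donation, and the gap from the HOMO of partner B to the LUMO of partner A at B3LYP-D3(BJ)/def2-SVP, 3.2 eV, is smaller than the gap from the HOMO of partner A to the LUMO of partner B at B3LYP-D3(BJ)/def2-SVP, 6.0 eV.

The energies remain, and they too need a convention: barriers are counted from the separated molecules; unless something else is named they are given in enthalpy, in the gas phase, at ωB97M-V/def2-TZVP//B3LYP-D3(BJ)/def2-SVP. The price of bending the two molecules into their shapes at the saddle point is read from the distortion analysis, where the electronic distortion energy of partner A at B3LYP-D3(BJ)/def2-SVP in the gas phase, 2.7 kcal/mol, and that of partner B, 3.4 kcal/mol, are about the same. Against this cost stands an electronic interaction energy of -17.3 kcal/mol between the two distorted partners at the transition state at B3LYP-D3(BJ)/def2-SVP in the gas phase. At the level of the geometry the outcome is a barrier of -11.3 kcal/mol in electronic energy above the separated molecules at B3LYP-D3(BJ)/def2-SVP in the gas phase. The ring closure as a whole has a reaction energy in enthalpy between the separate, relaxed molecules of the two sides at ωB97M-V/def2-TZVP//B3LYP-D3(BJ)/def2-SVP in the gas phase that comes to -60.1 kcal/mol. The refined energy of the saddle point corresponds to a barrier of -8.4 kcal/mol in enthalpy above the separated molecules at ωB97M-V/def2-TZVP//B3LYP-D3(BJ)/def2-SVP in the gas phase. The blind forecast of 3.5 kcal/mol for the barrier in enthalpy above the separated molecules at ωB97M-V/def2-TZVP//B3LYP-D3(BJ)/def2-SVP in the gas phase was 11.9 kcal/mol too high.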